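The reactant `[H]/N=[C:2]1\[N:3]=[N:1][CH:8](C)[CH2:5]1` is a five-membered ring made of C2, N3, N1, C8 and C5. C2 carries an exocyclic imine group, N3 and N1 are joined by the azo double bond, C8 bears a methyl group and a hydrogen, and C5 is a methylene carbon between C8 and C2. The products are `C[CH:8]=[N+:1]=[N-:3]`, built from C8, N1 and N3, and `N=[C:2]=[CH2:5]`, built from the imine nitrogen, C2 and C5. Two ring bonds have to go: C2-N3 breaks and C8-C5 breaks. In the drawn structures C5-C2 rises to a double bond and C8-N1 rises to a double bond. The five reacting atoms are the ring atoms themselves, and they make up the ring of the transition state.

From the structures alone, the forecaster reasoned that both fragments are high in energy and that the fragmentation should cost energy overall. It reasoned that the transition state should therefore look like the products and sit late on the path. On the sequence, the forecaster argued that stretching C2-N3 would let the imine side push electron density toward the departing N3. The forecaster judged C8-C5 to be an ordinary single bond between saturated carbons, and it reasoned that this cleavage would pay only once the nitrogen end of the diazo group is developing. It thus expected C2-N3 to change before C8-C5. The forecaster pictured both cleavages within one stage, with no intermediate expected between them. It expected the barrier to lie in the range that it thought typical for thermal ring cleavages of azo heterocycles.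

Two conventions are needed for following the path: energies are given in electronic energy at B3LYP-D3(BJ)/def2-SVP in the gas phase, unless something else is named, and a barrier is counted from the minimum at the reactant end of the path, and the bond orders are of Wiberg's kind, in the IAO basis.

The place to start is the reactant end, with the two ring bonds that are to be cut. The calculation gives this situation: 2% into the stretch of the path in which the bonds change, the electronic energy at B3LYP-D3(BJ)/def2-SVP in the gas phase stands at 5.5 kcal/mol above the minimum at the reactant end of the path; C2-N3 is 1.60 Å long (bond order 0.89), C8-C5 is 1.58 Å long (0.98).

The next thing to ask is where along the stretch the summit stands. According to the calculation, the transition state lies at 70% of the stretch of the path in which the bonds change. On its position, the blind forecast that the transition state would be late holds: judged by how far the bond changes have come, the transition state is late.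

Beyond the summit, the same two distances are again what to look at. In the calculation, 76% into the stretch of the path in which the bonds change, the electronic energy at B3LYP-D3(BJ)/def2-SVP in the gas phase stands at 60.7 kcal/mol above the minimum at the reactant end of the path; C2-N3 is 2.35 Å long (bond order 0.19), C8-C5 is 2.36 Å long (0.23).

How do the two cleavages stand to one another? The calculation finds that C2-N3 is half changed at 49% of the stretch of the path in which the bonds change, and that C8-C5 is half changed at 59% of that stretch. On the sequence, the blind forecast that C2-N3 would change before C8-C5 along the path has the numbers leaning in its favour: they put C2-N3 ahead, though not by enough on every measure for a firm call. As to the form of the path, the forecast that the path would run in one stage holds: the path has a single stage.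

There remains the height of the climb. For the path itself the calculation gives a barrier of 61.5 kcal/mol in electronic energy above the minimum at the reactant end of the path at B3LYP-D3(BJ)/def2-SVP in the gas phase. On the same geometries the second method gives a barrier of 70.5 kcal/mol in electronic energy above the minimum at the reactant end of the path at ωB97M-V/def2-TZVP//B3LYP-D3(BJ)/def2-SVP in the gas phase. On the height, the blind forecast of 38.0 kcal/mol for the barrier in electronic energy above the minimum at the reactant end of the path at B3LYP-D3(BJ)/def2-SVP in the gas phase came out 23.5 kcal/mol too low.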